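`O=C(Nc1ccc(F)cc1F)OCC[C@H]1COC(=O)[C:6]1=[CH2:1].C[N:5](C)[CH2:9]`

C1-C9 is the one bond to be made in `O=C(Nc1ccc(F)cc1F)OCC[C@H]1COC(=O)[C:6]1=[CH2:1].C[N:5](C)[CH2:9]>>C[N:5](C)[CH2:9][CH2:1][C:6]1C(=O)OC[C@@H]1CCOC(=O)Nc1ccc(F)cc1F`, and the drawing shows no bond broken. C1-C6 drops to a single bond. Read left to right, it is an addition of a carbon radical to the methylene end of an alkene that bears a carbonyl group. OrbMol v2, a neural network potential, gave the structures and energies.

I start by placing the atoms. The substrate carries a five-membered lactone ring. A two-carbon chain hangs off that ring and runs to a carbamate, whose nitrogen holds a difluorophenyl ring, and the drawing shows this chain unchanged on both sides. C1 is the methylene carbon outside the ring. C6 is the ring carbon it is double-bonded to, and C6 sits next to the lactone carbonyl. The dimethylaminomethyl radical has its unpaired electron on C9. C9 is bonded to N5, and N5 bears two methyl groups.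

Now the count at C1. In the substrate it has two hydrogens and a double bond to C6. In the product it has two hydrogens and single bonds to C6 and C9. The product chain runs N5, C9, C1, C6, and the unpaired electron sits on C6, in the ring.

A drawing gives me no height for the barrier, so the questions come next. How high is the saddle point? Which kind of energy does that figure belong to? What reference does it use, and what happens to the figure when the reference changes?

All that follows stands in read electronic energy, gas phase, counted from the separated molecules, where nothing else is named.

For the attack of C9 on C1, the saddle point carries a barrier that comes to -2.6 kcal/mol in electronic energy above the separated molecules. Only one starting conformer was followed. Counted from the complex of the two partners the barrier in electronic energy is 5.6 kcal/mol higher than counted from the separated molecules. Quoted that way, the same saddle point has a barrier that comes to 3.0 kcal/mol in electronic energy above the complex of the two partners. Counted from the separated molecules this barrier is negative: the two first bind to the complex, and the saddle point still lies below where they started. For this class the separated reactants are raised by four tenths of a kcal/mol to match DFT.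

Next I turn to the figure I plan a reaction around. Free energy (low modes after Grimme, 1 atm) in place of electronic energy raises the barrier, counted from the separated molecules, by 14.7 kcal/mol. That leaves the saddle point with a barrier that comes to 12.1 kcal/mol in free energy (Grimme, 1 atm) above the separated molecules.

The standard state is the agreed concentration of each dissolved species at which a free energy is quoted. The next two figures use that concentration convention. Free energy (low modes after Grimme, 1 M) in place of electronic energy raises the barrier, counted from the separated molecules, by 12.8 kcal/mol. On that footing the saddle point has a barrier that comes to 10.2 kcal/mol in free energy (Grimme, 1 M) above the separated molecules.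

Where does the step lead? It leads to the product with its unpaired electron on C6. The step has a reaction energy that comes to -21.6 kcal/mol in electronic energy between the minima at the two ends of the path. The potential's model is ωB97M-V/def2-TZVPD.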